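`CC[O:6][CH:5](C)[CH3:9]`

Three bonds have to be dealt with here: C5-H5 breaks, C5-C9 breaks, and C9-H5 forms. The starting material is the ether `CCOC(C)C`, written with labels as `CC[O:6][CH:5](C)[CH3:9]`. C5 is the carbon next to the oxygen O6; it carries the hydrogen H5, the methyl carbon C9 and one further methyl group. In the step, H5 and C9 both leave C5 and leave it joined to each other, so the small molecule that departs is methane, `[CH4:9]`. What stays is `CC[O+:6]=[C-:5]C`, a fragment in which C5 keeps only two neighbours, O6 and the remaining methyl group. As drawn, O6-C5 rises to a double bond, with a formal positive charge on O6 and a formal negative charge on C5. The whole change reads `CC[O:6][CH:5](C)[CH3:9]>>CC[O+:6]=[C-:5]C.[CH4:9]`.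

At the saddle point C5, H5 and C9 form a three-membered ring of reacting atoms, and O6 stands outside that ring, attached to C5.

For someone who plans reactions, the practical point is the height of the climb, and a barrier is always quoted at some level of theory. How high is it at the level that produced the structures? What do the other levels give on those same structures, and what reaction energy comes with each? Before any energy, the convention: the level is B3LYP-D3(BJ)/def2-SVP in the gas phase and the energies are given in electronic energy, unless something else is named; a barrier is counted from the minimum at the reactant end of the path.

On the barrier, keeping the structures of the saddle point and of the minima on both sides as B3LYP-D3(BJ)/def2-SVP gave them, the barrier in electronic energy above the minimum at the reactant end of the path in the gas phase is 81.8 kcal/mol at B3LYP-D3(BJ)/def2-SVP, 81.9 kcal/mol at B3LYP/def2-SVP, 87.2 kcal/mol at M06-2X/def2-TZVP and 86.4 kcal/mol at ωB97M-V/def2-TZVP.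

Next the energy of the products, methane plus the two-coordinate fragment, against the ether. The geometry's own level yields a reaction energy of 59.6 kcal/mol in electronic energy between the minima at the two ends of the path at B3LYP-D3(BJ)/def2-SVP in the gas phase. Leaving the dispersion term out of the name, one finds a reaction energy of 58.0 kcal/mol in electronic energy between the minima at the two ends of the path at B3LYP/def2-SVP//B3LYP-D3(BJ)/def2-SVP in the gas phase. The third level in the list returns a reaction energy of 59.5 kcal/mol in electronic energy between the minima at the two ends of the path at M06-2X/def2-TZVP//B3LYP-D3(BJ)/def2-SVP in the gas phase. The fourth comes out with a reaction energy of 57.2 kcal/mol in electronic energy between the minima at the two ends of the path at ωB97M-V/def2-TZVP//B3LYP-D3(BJ)/def2-SVP in the gas phase.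

Now the shifts of the barrier against the geometry's own level, in the same order of levels. For the first of the single points, going from B3LYP-D3(BJ)/def2-SVP to B3LYP/def2-SVP//B3LYP-D3(BJ)/def2-SVP, in electronic energy in the gas phase, moves the barrier, counted from the minimum at the reactant end of the path, by 0.0 kcal/mol, which counts as about the same. For the next one, going from B3LYP-D3(BJ)/def2-SVP to M06-2X/def2-TZVP//B3LYP-D3(BJ)/def2-SVP, in electronic energy in the gas phase, raises the barrier, counted from the minimum at the reactant end of the path, by 5.4 kcal/mol. For the remaining one, going from B3LYP-D3(BJ)/def2-SVP to ωB97M-V/def2-TZVP//B3LYP-D3(BJ)/def2-SVP, in electronic energy in the gas phase, raises the barrier, counted from the minimum at the reactant end of the path, by 4.6 kcal/mol.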